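Start at the reactant end of the path, with the structures in front of you, each atom that takes part carrying its label: `[N-:5]=[N+:6]=[O:3].C[C:8](CC#N)=[CH2:9]>>C[C@@:8]1(CC#N)[O:3][N:6]=[N:5][CH2:9]1`. Read the left side slowly. You have `[N-:5]=[N+:6]=[O:3]`, a chain of three atoms in the order N5, N6, O3, with the formal minus charge on N5 and the formal plus charge on N6. Its partner is `[CH2:9]=[C:8](C)CC#N`. There C8 carries a methyl group and a cyanomethyl group, and a double bond joins C8 to C9, a methylene end. As drawn, from left to right, this step is a 1,3-dipolar cycloaddition of nitrous oxide to an alkene.

Now compare the two sides of the drawing, and you can read off what has to change. Two bonds form, O3-C8 and N5-C9. C8-C9 drops to a single bond, and O3-N6 drops to a single bond. Each end of the three-atom chain meets one end of the double bond, so a ring closes. Walk round it on the right side: O3, N6, N5, C9, C8, and back to O3. That makes five ring atoms, with a double bond drawn between N5 and N6. C8 keeps its methyl group and its cyanomethyl group outside the ring, and the triple bond of the cyano group is drawn alike on both sides.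

You need two conventions from here on. For the energies, unless the sentence names something else, read every energy as electronic energy at B3LYP-D3(BJ)/def2-SVP in the gas phase and every barrier as measured from the complex of the two partners. For the bonds, the bond orders are of Wiberg's kind, in the IAO basis.

Now walk along the path with your eye on the two pairs of atoms that have to meet. Where do O3 and C8, and N5 and C9, stand on the climb? In the calculation, 23% of the way along the stretch of the path in which the bonds change, the electronic energy at B3LYP-D3(BJ)/def2-SVP in the gas phase lies 23.5 kcal/mol above the complex of the two partners; O3-C8 measures 2.30 Å (bond order 0.13), N5-C9 measures 2.21 Å (0.20).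

Where does the transition state lie? The calculation finds that the transition state lies at 44% of the stretch of the path in which the bonds change. Judged by how far the bond changes have come, the transition state is early.

And how high is it? The saddle point carries a barrier that comes to 27.9 kcal/mol in electronic energy above the complex of the two partners at B3LYP-D3(BJ)/def2-SVP in the gas phase. Beside it stands a barrier that comes to 32.3 kcal/mol in electronic energy above the complex of the two partners at ωB97M-V/def2-TZVP//B3LYP-D3(BJ)/def2-SVP in the gas phase. The path has a single stage.

Keep walking. What do O3-C8 and N5-C9 look like further along? On the computed path, 98% of the way along the stretch of the path in which the bonds change, the electronic energy at B3LYP-D3(BJ)/def2-SVP in the gas phase lies 0.8 kcal/mol above the complex of the two partners; O3-C8 measures 1.57 Å (bond order 0.83), N5-C9 measures 1.50 Å (0.97). Mind you, the point at 98% of that stretch is not the path's end: its energy stands 3.7 kcal/mol above the minimum at the product end of the path. The whole step comes out with a reaction energy of -2.9 kcal/mol in electronic energy between the minima at the two ends of the path at B3LYP-D3(BJ)/def2-SVP in the gas phase.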